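First look at the structures: `[H]/N=[C:9](/C)[N:3](N)[C@H:2](N)[OH:6]>>N/[N:3]=[CH:2]/N.[H]/N=[C:9](/C)[OH:6]`. The forecaster thought of a four-center hydroxyl transfer joined to a fragmentation. I read the drawing before going further. C2 carries an amino group, the hydroxyl oxygen O6 and N3. N3 carries its own amino group and is tied to C9. C9 carries a methyl group and an imine nitrogen. Now the changes. C9-O6 forms. N3-C9 breaks. C2-O6 breaks. C2-N3 rises to a double bond. One molecule goes in and two come out. The four atoms C2, N3, C9 and O6 make up the ring of the transition state. That much is settled by the drawing, so I commit to it.

Next I follow the forecaster's reasoning. The forecaster reasoned that the amino group on C2 and the nitrogen N3 would both push electron density into C2 as O6 departs. It reasoned that C2-O6 could then stretch at small cost. The forecaster expected C2-O6 to be long at the transition state. The forecaster reasoned that N3 would use its lone pair for the new double bond to C2 and let go of C9. It expected N3-C9 to be stretched somewhat less than C2-O6. The forecaster judged that the transition state would be central, since much of the bond reorganization would be done there. The forecaster assumed that a four-center shift with no catalyst would carry a cost of its own. It argued that help from the two nitrogens should bring the barrier toward the low end of its range. I keep those guesses in front of me and turn to the numbers.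

I look at the saddle point first. It has a single imaginary frequency of 651i cm-1. The path runs in one stage. How the motion divides comes next. C9-O6 makes up 36% of the stretching of the three forming and breaking bonds in the imaginary mode, and N3-C9 makes up 36% of the stretching of the three forming and breaking bonds in the imaginary mode. C2-O6 makes up 29% of the stretching of the three forming and breaking bonds in the imaginary mode.

Now the distances, one bond at a time. I start with the bond to C9 from N3. The optimised structures have N3-C9 measuring 1.42 Å at the reactant end of the path and then N3-C9 measuring 1.87 Å at the transition state. The forecast of 1.85 Å for N3-C9 came out 0.02 Å too short, which counts as a hit.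

I move to the bond at C2. The computed geometry has C2-O6 measuring 1.41 Å at the reactant end of the path and then C2-O6 measuring 1.98 Å at the transition state. For this second distance, the forecast of 2.05 Å for C2-O6 came out 0.07 Å too long, which counts as a hit.

I still owe the bond that forms. The calculation has C9-O6 measuring 1.87 Å and then C9-O6 measuring 1.35 Å at the product end of the path.

Distances are done, so I go to the electrons: charges are IAO charges and bond orders are Wiberg bond orders in the IAO basis, at B3LYP-D3(BJ)/def2-SVP. The saddle point carries C9-O6 with a bond order of 0.43 at the transition state, N3-C9 with a bond order of 0.48 and C2-O6 with a bond order of 0.32. The fourth bond stands beside them, with C2-N3 with a bond order of 1.32. For the two bonds that break, the bond order of C2-O6 at the transition state, 0.32, is smaller than that of N3-C9, 0.48.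

I check the charges atom by atom. O6 has -0.54 e on O6 at the reactant end of the path and then -0.67 e on O6 at the transition state. C2 has 0.28 e on C2 at the reactant end of the path and then 0.24 e on C2 at the transition state. N3 has -0.16 e on N3 at the reactant end of the path and then -0.25 e on N3 at the transition state. C9 has 0.25 e on C9 at the reactant end of the path and then 0.35 e on C9 at the transition state.

Now I ask how far each bond has come. C9-O6 has made 40% of its change in bond order, and N3-C9 has made 55% of its change in bond order. C2-O6 has made 66% of its change in bond order. On average the three forming and breaking bonds stand at 54% of their change in bond order. The blind forecast that the transition state would be central holds: the saddle point is central.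

Energies remain, and one convention covers them: energies are given in electronic energy at ωB97M-V/def2-TZVP//B3LYP-D3(BJ)/def2-SVP in the gas phase, unless something else is named, and a barrier is counted from the minimum at the reactant end of the path. Across the step the calculation has a reaction energy of -2.7 kcal/mol in electronic energy between the minima at the two ends of the path at ωB97M-V/def2-TZVP//B3LYP-D3(BJ)/def2-SVP in the gas phase. That leaves the climb, and the calculation gives a 74.0 kcal/mol barrier in electronic energy above the minimum at the reactant end of the path at ωB97M-V/def2-TZVP//B3LYP-D3(BJ)/def2-SVP in the gas phase. The blind forecast of 38.0 kcal/mol for the barrier in electronic energy above the minimum at the reactant end of the path at ωB97M-V/def2-TZVP//B3LYP-D3(BJ)/def2-SVP in the gas phase came out 36.0 kcal/mol too low.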